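What stands at the reactant end of the path, while every bond is still as drawn? The reaction as drawn runs `COCc1ccc[c:1]([N+:5]#[C-:8])c1>>COCc1ccc[c:1]([C:8]#[N:5])c1`.

The step drawn here, read from left to right, is a rearrangement of an isocyanide to a nitrile.

Which atoms take part? There are three. C1 is a carbon of the benzene ring. N5 is the nitrogen bonded to C1. C8 is the carbon at the outer end of the group, joined to N5 by a triple bond and bonded to no other atom. As drawn, N5 carries a formal positive charge and C8 a formal negative charge.

What else does the reactant bear? The benzene ring has six carbon atoms, and two of them carry a group other than hydrogen. One of these is C1. The other carries the methoxymethyl group, in which a methylene carbon on the ring is bonded to an ether oxygen, and that oxygen to a methyl group. This group stands meta to C1, with one ring carbon between them. Each of the two ring carbons next to C1 carries a hydrogen atom, so only the ring itself flanks C1 on either side. N5 and C8 carry no substituent of their own.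

Which bonds change between the two ends? One bond forms and one breaks. C1-C8 forms. C1-N5 breaks. C1 is an atom of both, so the ring carbon exchanges one partner for the other within the group it carries.

What does the product end look like? The same ring carbon now holds C8, and C8 stands between C1 and N5. N5 is the outer atom, joined to C8 by a triple bond and bonded to no other atom. This is the cyano group, and the product as drawn has no formal charges. The methoxymethyl group stands meta to C1 as in the reactant, the ring hydrogens are unchanged, and no atom joins or leaves the molecule.

How far a bond has come means the share that it has made of its change in Wiberg bond order between the path's two ends; energies are electronic, at B3LYP-D3(BJ)/def2-SVP, in the gas phase, counted from the minimum at the reactant end of the path. 42.1 kcal/mol is the barrier, -19.2 kcal/mol the reaction energy. The saddle point has C1-C8 at 1.64 Å (bond order 0.69) and C1-N5 at 1.79 Å (bond order 0.44).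

There the two forming and breaking bonds have come 61% of their way on the mean; in its class, 195 steps computed alike, the median is 61% and eight of ten lie between 53% and 62%: this step lies at that median. Beside two other classes computed alike, from the most downhill on, each with its median reaction energy and the median of how far the bonds have come at its saddle points: a 1,3-dipolar cycloaddition of a diazo compound to an alkyne, 233 steps: -44.0 kcal/mol, 27%; this step's class, 195 steps: -19.3 kcal/mol, 61%; a loss of carbon dioxide from a 1,3,4-oxathiazol-2-one to a nitrile sulfide, 44 steps: +8.6 kcal/mol, 62%. In this step's class the bonds have come within 8 points of the class's median in eight of ten or more of the steps: so much to allow for on a next step of the class.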